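`C=C/[CH:8]=[CH:3]\[CH:2]=[CH:4]/[CH2:1]OC(F)(F)F>>C=C[CH2:8]/[CH:3]=[CH:2]\[CH:4]=[CH:1]\OC(F)(F)F`

`C=C/[CH:8]=[CH:3]\[CH:2]=[CH:4]/[CH2:1]C(F)(F)F>>C=C[CH2:8]/[CH:3]=[CH:2]\[CH:4]=[CH:1]\C(F)(F)F`

The two reactions shown share their class: either one, taken from left to right as drawn, is a [1,5]-sigmatropic hydrogen shift.

One group separates the two structures: the trifluoromethoxy member has a trifluoromethoxy group on C1, joined through oxygen, and the trifluoromethyl member has a trifluoromethyl group on C1, joined through carbon. On the left-hand side of each reaction stands an open carbon chain with three double bonds, and its end atom C1 is a methylene carbon that bears the group and H1. On the right-hand side stands an open chain, again with three double bonds, in which C8 is the methylene carbon bearing the former H1. In both reactions the right-hand side has H1-C8 as a new bond, and H1-C1 is lost. C1-C4 rises to a double bond, and so does C2-C3; C4-C2 drops to a single bond, and so does C3-C8. The changed group stands on C1 on each side, directly on an atom whose bonds change: on the left-hand side that carbon holds H1, and on the right-hand side it is one end of the double bond C1-C4. From C1 to C8 the chain runs over four bonds.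

Either member's reaction energy is a difference between the reactant and the product, each at its lowest located minimum: right-hand side less left-hand side; the level B3LYP-D3(BJ)/def2-SVP and the gas phase are common to the four reaction energies; the same structures, optimised at B3LYP-D3(BJ)/def2-SVP, are used for both kinds of energy, and the harmonic frequencies come from that level; a difference of 1.0 kcal/mol or less is too close to call; above that, the lower reaction energy is the more negative or less positive one; zero-point correction means adding, for each molecule, the energy that its harmonic vibrations keep at absolute zero.

For the reaction energy in electronic energy the calculation returns 5.2 kcal/mol for the trifluoromethoxy member and 7.8 kcal/mol for the trifluoromethyl member, so that the trifluoromethoxy member lies 2.6 kcal/mol lower.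

The reaction energies in the zero-point-corrected energy are 4.6 kcal/mol (the trifluoromethoxy member) and 7.3 kcal/mol (the trifluoromethyl member): the trifluoromethoxy member is lower in reaction energy by 2.7 kcal/mol.

Run the trifluoromethyl member's reaction forwards and the trifluoromethoxy member's backwards, on paper: the energy of that exchange is the trifluoromethyl member's reaction energy less the trifluoromethoxy member's.

On going from electronic energy to the zero-point-corrected energy the reaction energy of the trifluoromethoxy member shifts by -0.6 kcal/mol, the one of the trifluoromethyl member by -0.5 kcal/mol: the difference goes from +2.6 kcal/mol to +2.7 kcal/mol, a change of 0.1 kcal/mol.

For 146 pairs from 105 reactions of the class, 0.1 kcal/mol is the median size of a difference's change, 0.2 kcal/mol that of a reaction energy's shift; in eight pairs out of ten the change is 0.2 kcal/mol or less; a lower member can be named in electronic energy in 81 pairs: in the zero-point-corrected energy the same member is lower in 74, the other in none, and the call is too close in 7; that count includes this pair.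

For one more pair from the class, the difference in the zero-point-corrected energy can be put equal to the one in electronic energy, a rule that is off by 0.2 kcal/mol or less eight times out of ten; of the 81 ranked pairs the ranking survives in 74; one reaction energy alone shifts by 0.2 kcal/mol in the median, at least double the 0.1 kcal/mol of a difference; what is measured is the change of the kind of energy, not the error of the harmonic treatment.

For this pair the rule is off by 0.1 kcal/mol, a miss within the 0.2 kcal/mol that covers eight pairs in ten; the ranking is the same both times: the trifluoromethoxy member lies lower in electronic energy and in the zero-point-corrected energy.

How often such an estimate holds was counted on some computed cases of the class; for further cases it may hold less often.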